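How far along its path does the saddle point of this step lie, and where does that stand among the steps of its class?

At the reactant end of the path, before any bond has started to change, the azide and the alkyne are two molecules with no bond between them: `N#CC[N:8]=[N+:4]=[N-:5].N#C[C:9]#[CH:3]>>N#CC[n:8]1[n:4][n:5][cH:3][c:9]1C#N`. As drawn, from left to right, this step is a 1,3-dipolar cycloaddition of an azide to an alkyne.

The azide `N#CC[N:8]=[N+:4]=[N-:5]` holds a chain of three nitrogen atoms, in the sequence N8, N4, N5. N8 is the inner end of that chain: it is bonded to a methylene carbon, and this methylene carbon carries a cyano group. N4 stands in the middle and bears a formal positive charge. N5 is the terminal atom, bears a formal negative charge and carries no substituent. As drawn, N4-N5 is a double bond, and N8 is joined to N4 by a double bond as well.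

The alkyne `[CH:3]#[C:9]C#N` has C9 and C3 as its two alkyne carbons, joined by the triple bond C9-C3. C9 carries a cyano group, and C3 carries a hydrogen atom. Each molecule therefore brings one cyano group to the step: on the azide it stands one carbon away from the reacting atom N8, and on the alkyne it sits directly on the reacting atom C9.

Two bonds form in this step, and none breaks as drawn. N8-C9 forms between the substituted end of the azide chain and the alkyne carbon that bears the cyano group. N5-C3 forms between the unsubstituted end of the azide chain and the alkyne carbon that bears the hydrogen atom.

The product `N#CC[n:8]1[n:4][n:5][cH:3][c:9]1C#N` contains a five-membered ring of three nitrogen atoms and two carbon atoms. Its ring atoms run N8, N4, N5, C3, C9 and back to N8. N8 keeps its cyanomethyl group, C9 keeps its cyano group, and these two substituted atoms are neighbours in the ring, joined by the new bond N8-C9. C3 keeps its hydrogen atom. C9-C3, a triple bond in the alkyne, is a ring bond in the product, and the formal charges of the azide are gone from the product as drawn.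

How far a bond has come means the share that it has made of its change in Wiberg bond order between the path's two ends; energies are electronic, at B3LYP-D3(BJ)/def2-SVP, in the gas phase, counted from the complex of the two partners. The barrier comes to 17.8 kcal/mol, the reaction energy to -65.0 kcal/mol. The saddle point in numbers: N8-C9 2.21 Å (bond order 0.25) and N5-C3 2.10 Å (bond order 0.34). On the mean the two forming bonds have come 22% of their way at the saddle point; the 145 steps of its class computed alike show a median of 22%, eight of ten between 21% and 24%: this step lies at that median. Cut in two at their median reaction energy, -66.6 kcal/mol, these steps stand so: the more downhill half has its saddle points at a median of 21%, the other half at 22%: within a point of each other: in this class the two halves do not part; this step is of the less downhill half. Three classes, computed alike and ordered by their median reaction energies, each with that median and, behind it, the median of how far the bonds have come at its saddle points: this step's class, 145 steps: -66.6 kcal/mol, 22%; a hetero-Diels-Alder reaction of a diene with a heterodienophile, 614 steps: -15.4 kcal/mol, 43%; a Chugaev elimination, 42 steps: +2.6 kcal/mol, 45%. On a next step of this step's class allow for 2 points to either side of the class's median: eight of ten or more of its steps lie within that.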